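Ring first: the reacting atoms of `c1cncc(/[CH:1]=[CH:4]/[CH2:7][S:6][C:8]#[N:9])c1>>c1cncc([C@H:1]([N:9]=[C:8]=[S:6])[CH:4]=[CH2:7])c1` form a ring of six atoms at the transition state, running N9, C8, S6, C7, C4, C1 and back to N9. As drawn, from left to right, this step is a [3,3]-sigmatropic rearrangement of an allylic cyanate or thiocyanate to an isocyanate or isothiocyanate.

Reading the two structures against each other: N9-C1 forms, and S6-C7 breaks. Along the three-carbon chain, C4-C1 drops to a single bond, and C7-C4 rises to a double bond. At the other end, C8-S6 rises to a double bond, and N9-C8, a triple bond in the reactant, is a double bond in the product. The pyridine ring stays attached to C1 in both structures.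

Open questions for later me: how high is the barrier at this one saddle point? How does that number change from one kind of energy to the next? From where is it counted? And where does the step lead?

Convention for everything below: the level is ωB97M-V/def2-TZVP//B3LYP-D3(BJ)/def2-SVP in the gas phase, the energies are given in electronic energy and a barrier is counted from the reactant at its lowest located minimum, unless something else is named.

Start with the bare number. The calculation gives a barrier of 26.6 kcal/mol at ωB97M-V/def2-TZVP//B3LYP-D3(BJ)/def2-SVP in the gas phase, in electronic energy, above the reactant at its lowest located minimum.

Now up the ladder of energy kinds. Zero-point energy is the vibrational energy that a molecule keeps even in its lowest vibrational state. With that term included, the step has a barrier of 26.0 kcal/mol at ωB97M-V/def2-TZVP//B3LYP-D3(BJ)/def2-SVP in the gas phase, in electronic energy with zero-point energy, above the reactant at its lowest located minimum. Going from electronic energy to electronic energy with zero-point energy at B3LYP-D3(BJ)/def2-SVP in the gas phase moves the barrier, counted from the reactant at its lowest located minimum, by 0.6 kcal/mol: the two values count as about the same.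

Next comes a barrier of 25.6 kcal/mol at ωB97M-V/def2-TZVP//B3LYP-D3(BJ)/def2-SVP in the gas phase, in enthalpy, above the reactant at its lowest located minimum.

The ladder continues with a barrier of 26.9 kcal/mol at ωB97M-V/def2-TZVP//B3LYP-D3(BJ)/def2-SVP in the gas phase, in free energy (harmonic, 1 atm), above the reactant at its lowest located minimum. Going from electronic energy to free energy (harmonic, 1 atm) at B3LYP-D3(BJ)/def2-SVP in the gas phase moves the barrier, counted from the reactant at its lowest located minimum, by 0.3 kcal/mol: the two values count as about the same.

The treatment of the low modes is the next rung, and there the step has a barrier of 26.6 kcal/mol at ωB97M-V/def2-TZVP//B3LYP-D3(BJ)/def2-SVP in the gas phase, in free energy (low modes after Grimme, 1 atm), above the reactant at its lowest located minimum. Going from electronic energy to free energy (low modes after Grimme, 1 atm) at B3LYP-D3(BJ)/def2-SVP in the gas phase moves the barrier, counted from the reactant at its lowest located minimum, by 0.0 kcal/mol: the two values count as about the same.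

The standard state is the top rung, with two values to note: a barrier of 26.9 kcal/mol at ωB97M-V/def2-TZVP//B3LYP-D3(BJ)/def2-SVP in the gas phase, in free energy (harmonic, 1 M), above the reactant at its lowest located minimum and a barrier of 26.6 kcal/mol at ωB97M-V/def2-TZVP//B3LYP-D3(BJ)/def2-SVP in the gas phase, in free energy (low modes after Grimme, 1 M), above the reactant at its lowest located minimum.

Now the starting point. One molecule rearranges here, so the count starts on that molecule. A second zero is available on the path itself, and from it the step has a barrier of 26.6 kcal/mol at ωB97M-V/def2-TZVP//B3LYP-D3(BJ)/def2-SVP in the gas phase, in electronic energy, above the minimum at the reactant end of the path.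

Last, where the step leads.

The geometry level gives a -6.0 kcal/mol reaction energy at B3LYP-D3(BJ)/def2-SVP in the gas phase, in electronic energy, between the minima at the two ends of the path.

The step has a -0.1 kcal/mol reaction energy at ωB97M-V/def2-TZVP//B3LYP-D3(BJ)/def2-SVP in the gas phase, in electronic energy, between the minima at the two ends of the path.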